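`C/[N+:9]([CH2-:7])=[CH:8]\c1ccccc1.FC(F)[C:5]#[CH:6]`

Five atoms make up the ring in which the bonds change: N9 with its two carbon neighbours, C7 and C8, and the two alkyne carbons, C5 and C6. The three-atom partner is `C/[N+:9]([CH2-:7])=[CH:8]\c1ccccc1`. In this structure C7 is a methylene end with a formal negative charge, N9 bears a formal positive charge and a methyl group, and C8 bears the phenyl ring. The alkyne partner is `FC(F)[C:5]#[CH:6]`, where C5 bears the difluoromethyl group and C6 bears a hydrogen.

These two molecules can join in two orientations, and each orientation makes two new carbon-carbon bonds. The substituted carbon at unsubstituted carbon path is drawn `C/[N+:9]([CH2-:7])=[CH:8]\c1ccccc1.FC(F)[C:5]#[CH:6]>>C[N:9]1[CH2:7][C:5](C(F)F)=[CH:6][C@H:8]1c1ccccc1`: here C8-C6 and C7-C5 form. The substituted carbon at substituted carbon path is drawn `C/[N+:9]([CH2-:7])=[CH:8]\c1ccccc1.FC(F)[C:5]#[CH:6]>>C[N:9]1[CH2:7][CH:6]=[C:5](C(F)F)[C@H:8]1c1ccccc1`: here C8-C5 and C7-C6 form. On both paths C8-N9 drops to a single bond. The products, `C[N:9]1[CH2:7][C:5](C(F)F)=[CH:6][C@H:8]1c1ccccc1` and `C[N:9]1[CH2:7][CH:6]=[C:5](C(F)F)[C@H:8]1c1ccccc1`, are five-membered rings in which a double bond joins C5 and C6, and they differ in where the difluoromethyl group stands relative to C8.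

By bond order is meant the Wiberg bond order in the IAO basis, by charge the IAO charge, at B3LYP-D3(BJ)/def2-SVP. Three questions remain open in the drawings. How far apart are the atoms of each new bond at its transition state? How high is each barrier? Do the barriers separate the two orientations?

Take the path that joins C7 to the substituted carbon. The optimised structure has C8-C6 at 2.52 Å and C7-C5 at 2.52 Å at the transition state of the substituted carbon at unsubstituted carbon path. Now turn to the path that joins C8 to the substituted carbon. Its saddle point shows C8-C5 at 2.61 Å and C7-C6 at 2.50 Å at the transition state of the substituted carbon at substituted carbon path.

Both paths start from the same pair of molecules, and their barriers can be set directly beside each other. Here the level is ωB97M-V/def2-TZVP//B3LYP-D3(BJ)/def2-SVP in the gas phase, energies are told in electronic energy and a barrier is measured from the separated molecules, save where something else is named. For the two transition states, the barrier in electronic energy above the separated molecules at ωB97M-V/def2-TZVP//B3LYP-D3(BJ)/def2-SVP in the gas phase on the substituted carbon at substituted carbon path, -5.9 kcal/mol, and that on the substituted carbon at unsubstituted carbon path, -5.8 kcal/mol, are about the same. Stated as a gap, the barrier in electronic energy above the separated molecules at ωB97M-V/def2-TZVP//B3LYP-D3(BJ)/def2-SVP in the gas phase of the substituted carbon at unsubstituted carbon path and that of the substituted carbon at substituted carbon path lie 0.1 kcal/mol apart, which counts as about the same. On the choice between the orientations, the substituted carbon at substituted carbon path and the substituted carbon at unsubstituted carbon path lie too close to name a winner.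

What, then, can be said of the two transition states themselves? How far along the path does each one stand? The transition state is early in both paths. Within each path, how do the two new bonds compare? For the path with C7 on the substituted carbon, at the transition state of the substituted carbon at unsubstituted carbon path, C8-C6 and C7-C5 are about equally far along. For its rival, the distances give this comparison: C8-C5 at the transition state of the substituted carbon at substituted carbon path, 2.61 Å, is longer than C7-C6, 2.50 Å.

Charge offers a further comparison. Across the three-atom partner, the two paths are about the same in the charge on C8 and the charge on C7, all at the transition state. The alkyne carbons remain to be read. The path that joins C8 to the substituted carbon has C5 with a charge of -0.11 e at the transition state of the substituted carbon at substituted carbon path and C6 with a charge of -0.20 e. The path that joins C8 to the unsubstituted carbon has C5 with a charge of -0.11 e at the transition state of the substituted carbon at unsubstituted carbon path and C6 with a charge of -0.21 e.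

What of the two ring products? For these, the reaction energy in electronic energy between the separate, relaxed molecules of the two sides at ωB97M-V/def2-TZVP//B3LYP-D3(BJ)/def2-SVP in the gas phase on the substituted carbon at substituted carbon path, -95.8 kcal/mol, and that on the substituted carbon at unsubstituted carbon path, -95.0 kcal/mol, are about the same.

Finally, how far does the gap between the barriers hang on the method? The barrier in electronic energy above the separated molecules at B3LYP-D3(BJ)/def2-SVP in the gas phase on the substituted carbon at substituted carbon path, -8.2 kcal/mol, and that on the substituted carbon at unsubstituted carbon path, -7.5 kcal/mol, are about the same.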